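Student: How high is the barrier for opening `OC1COC1` to `COCC=O`, and what does the transition state look like?

Let us begin with somebody who saw only the two structures. The forecaster thought at once of a hydrogen shift joined to the cleavage of a ring bond. The forecaster reasoned that a transfer inside so small a ring of reacting atoms should be costly in itself. It reasoned that the hydrogen would have to sit between two atoms forced close at an acute angle, and that the carbon-carbon bond would have to give way before the new bonds could pay anything back. Against this cost the forecaster argued that opening the small ring should return part of the price of the cleavage. It reasoned further that the emerging carbonyl group should steady the oxygen as its hydrogen leaves. The forecaster judged the product to be the more stable side, and it expected this driving force to help as well. Weighing these things, the forecaster concluded that the barrier should be high but softened. For the geometry, it expected the ring bond to be stretched beyond a normal single bond. It expected the new bond to hydrogen to be long, with the hydrogen between its two partners. The forecaster pictured bond breaking and bond making as about equally advanced, and it guessed a central transition state.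

Now read the structures yourself, in the labelled form `C1O[CH2:6][CH:1]1[OH:7]>>C(O[CH3:6])[CH:1]=[O:7]`. In the reactant H7 is bonded to O7, O7 is bonded to C1, and C1 and C6 are neighbours in the four-membered ring. In the product the former H7 is bonded to C6, which has become a methyl carbon on the ether oxygen. Between the two pictures O7-H7 breaks, C1-C6 breaks and C6-H7 forms, while O7-C1 rises to a double bond. The reacting atoms O7, H7, C6 and C1 form a ring of four atoms at the saddle point.

The saddle point and the energies at ωB97X-D3/def2-TZVP are those of the data set of Grambow, Pattanaik and Green: electronic energies in the gas phase, each side as the set optimised it. The set checked that the motion of the imaginary mode fits the bonds that change and reports no path followed down from the saddle point. Bond orders (Wiberg, IAO basis) and IAO charges are ours, at B3LYP-D3(BJ)/def2-SVP on the set's geometries, as is any energy named at that level.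

For the geometry, compare the pictures side by side. The calculation gives O7-H7 at 0.96 Å in the reactant and C1-C6 at 1.54 Å. At the saddle point it gives C6-H7 at 1.46 Å and O7-H7 at 1.34 Å and C1-C6 at 1.88 Å at the transition state. For reference, the finished bond to hydrogen shows C6-H7 at 1.10 Å in the product. The motion at the saddle point has a single imaginary frequency of 2109i cm-1.

The bond orders tell how much of each change is present in that one picture. On the two breaking bonds: O7-H7 has made 73% of its change in bond order at the transition state, and C1-C6 has made 52% of its change in bond order. On the forming bond: C6-H7 has made 23% of its change in bond order. By this measure bond breaking runs ahead of bond making, whereas the forecaster had pictured the two as about equally advanced. The carbonyl bond in the making shows an O7-C1 bond order of 1.16. As an overall figure, on average the three forming and breaking bonds stand at 49% of their change in bond order. The calculation also gives a synchronicity of 0.74 at the transition state.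

The charges describe the hydrogen and its two partners. The calculation puts 0.39 e on H7 at the transition state, with -0.62 e on O7 and -0.19 e on C6.

Now to your question about the height. The calculation gives a barrier above the reactant that comes to 82.1 kcal/mol. Between the two sides it finds a -8.8 kcal/mol reaction energy. For the way back it gives a reverse barrier of 90.8 kcal/mol above the product.

That leaves the verdicts, item by item. On the barrier: the blind forecast of 63.0 kcal/mol for the barrier was 19.1 kcal/mol too low. On the forming bond: the blind forecast of 1.42 Å for C6-H7 at the transition state was 0.04 Å too short, which counts as a hit. On the ring bond: the forecast of 2.10 Å for C1-C6 was 0.22 Å too long. On the position of the saddle point: the blind forecast that the transition state would be central holds: this is a central transition state.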